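`C[Si](C)(C)C[n:9]1[n:8][c:5](C)[o:6][c:4]1=O>>C[Si](C)(C)C[N-:9][N+:8]#[C:5]C.O=[C:4]=[O:6]`

`C[c:5]1[n:8][n:9](-c2ccc(C#N)cc2)[c:4](=O)[o:6]1>>C[C:5]#[N+:8][N-:9]c1ccc(C#N)cc1.O=[C:4]=[O:6]`

One class holds both reactions shown: taken from left to right as drawn, either one is a loss of carbon dioxide from a 1,3,4-oxadiazol-2(3H)-one to a nitrile imine.

The same core runs through both reactions: a five-membered ring of N9, N8, C5, O6 and C4, with a methyl group on C5 and a carbonyl oxygen on C4. The left-hand side of each reaction is that ring, as one neutral molecule. The right-hand side is two molecules: carbon dioxide, made up of C4, its carbonyl oxygen and O6, and an open chain in which C5, still bearing its methyl group, is joined to N8 and N8 to N9. Two ring bonds are gone, C5-O6 and N9-C4, and the ring is open. No new link appears between atoms that were apart on the left-hand side. What the right-hand side has is a change in how two existing bonds are drawn. C5-N8, a double bond in the ring, is a triple bond in the chain, and C4-O6, a single bond in the ring, is a double bond in carbon dioxide. On the right-hand side N8 carries a formal positive charge and N9 a formal negative one.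

The one change from member to member is the group on N9. In the (trimethylsilyl)methyl member, N9 carries a methylene carbon, and the silicon with its three methyl groups is bonded to that carbon. In the 4-cyanophenyl member, N9 carries a benzene ring through one ring carbon, and the cyano group stands further off, para to that carbon. On both sides of both reactions the group sits directly on N9, one of the atoms whose bonds change: in the ring on the left, at the negatively charged end of the chain on the right.

A difference of 1.0 kcal/mol or less is too close to call; above that, the lower reaction energy is the more negative or less positive one; either member's reaction energy is a difference between the separate, relaxed molecules of the two sides: right-hand side less left-hand side; what is compared throughout is the reaction energy at B3LYP-D3(BJ)/def2-SVP in the gas phase; structures are not part of the comparison: reactants and products are those of B3LYP-D3(BJ)/def2-SVP, and so are the harmonic frequencies; each free energy is that of ideal gases at 1 atm and 298.15 K; both reactions split one molecule into two; the entropy gained with the new free motion enters only the free energy, with a minus sign.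

The (trimethylsilyl)methyl member has a reaction energy of 50.4 kcal/mol in electronic energy, the 4-cyanophenyl member one of 42.9 kcal/mol; the 4-cyanophenyl member's reaction energy is the lower of the two, by 7.5 kcal/mol.

The (trimethylsilyl)methyl member's reaction energy in free energy amounts to 34.0 kcal/mol, the 4-cyanophenyl member's to 26.0 kcal/mol: the 4-cyanophenyl member is lower in reaction energy by 8.0 kcal/mol.

On paper, the 4-cyanophenyl member's reaction forwards and the (trimethylsilyl)methyl member's backwards add up to an exchange, whose energy is the 4-cyanophenyl member's reaction energy less the (trimethylsilyl)methyl member's.

The step from electronic energy to free energy changes the reaction energy of the (trimethylsilyl)methyl member by -16.4 kcal/mol and that of the 4-cyanophenyl member by -16.9 kcal/mol; the difference between the two changes by 0.5 kcal/mol, from -7.5 kcal/mol to -8.0 kcal/mol.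

In this class, where 86 pairs of 41 reactions are counted, a pair's difference changes by a median of 0.3 kcal/mol, against 16.4 kcal/mol for a reaction energy alone, both as sizes; in eight pairs out of ten the change is 0.7 kcal/mol or less; for the 49 pairs that can be ranked in electronic energy, the ranking in free energy is the same in 44, reversed in none and too close to call in 5; this pair was itself counted.

Given a further pair from this class, the difference in free energy can be put equal to the one in electronic energy, a rule that is off by 0.7 kcal/mol or less eight times out of ten; in 44 of the 49 ranked pairs the lower member stays the same; the 0.3 kcal/mol of a difference compares with 16.4 kcal/mol for a reaction energy on its own: at least double; the accuracy of the harmonic treatment is not what these counts test.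

In this pair the difference changes by 0.5 kcal/mol, within the rule's 0.7 kcal/mol; the ranking is the same both times: the 4-cyanophenyl member lies lower in electronic energy and in free energy.

How often such an estimate holds was counted on some computed cases of the class; for further cases it may hold less often.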